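On seeing the two structures, the forecaster thought of a thermal dipolar cycloaddition in which both new bonds would form at one saddle point. To fix the names, partner A is `N#CC[N:8]=[N+:9]=[N-:1]`, which bears N1, N8 and N9, and partner B is `[CH:6]#[C:5]c1ccc(F)cc1`, which bears C5 and C6. As drawn, N8 carries the cyanomethyl group and N1 is the free end of the azide; C5 carries the fluorophenyl ring and C6 carries a hydrogen. N8-C5 forms and N1-C6 forms, and the product `N#CCn1nncc1-c1ccc(F)cc1` holds a ring of five atoms.

The forecaster reasoned that the cyano group would pull electron density out of the azide, and that this should bring its empty orbital nearer to the filled orbital of the aryl alkyne. The climb was therefore expected to lie somewhat under that of a plain alkyl azide. The forecaster argued that the azide would have to bend and the alkyne would have to deform before any overlap could pay this back, and that tightening the complex should add an entropic cost. For the geometry, the forecaster pictured N8 with its cyanomethyl group approaching the carbon that already bears the aryl ring, and it reasoned that this approach would be the harder of the two. N8-C5 was thus expected to be the longer contact and N1-C6 the shorter one. The forecaster mistakenly judged that heavy release of energy would stand against forming bonds that should still be long, although by the Hammond postulate the two go together, and on that mistaken premise it concluded that the saddle point would be central.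

The geometry comes first. In the optimised saddle point the reacting atoms form a ring of five atoms, and the structure has N8-C5 measuring 2.27 Å at the transition state. For this contact, the forecast of 2.32 Å for N8-C5 is 0.05 Å longer than the calculated value and counts as a hit. The other new bond appears as N1-C6 measuring 2.11 Å. The forecast of 2.17 Å for N1-C6 is 0.06 Å longer than the calculated value and counts as a hit. At the far end of the path the same two contacts are found as N8-C5 measuring 1.37 Å at the product end of the path and N1-C6 measuring 1.36 Å. The saddle point carries a single imaginary frequency of 435i cm-1, and the path runs in one stage.

What each molecule pays to reach this shape is a question of energy, and the convention has to be fixed beforehand: the level is M06-2X/def2-TZVP//B3LYP-D3(BJ)/def2-SVP in the gas phase and the energies are given in free energy (harmonic, 1 M), unless something else is named; a barrier is counted from the complex of the two partners. A split of the electronic energy at the geometry level is available, and in it the 19.6 kcal/mol of electronic energy to distort partner A, the 7.3 kcal/mol of electronic energy to distort partner B and the electronic interaction energy of -15.1 kcal/mol between them add up to the barrier of 11.8 kcal/mol in electronic energy above the separated molecules at B3LYP-D3(BJ)/def2-SVP in the gas phase. On the orbital side, the gap from the HOMO of partner B to the LUMO of partner A at B3LYP-D3(BJ)/def2-SVP, 5.0 eV, is smaller than the gap from the HOMO of partner A to the LUMO of partner B at B3LYP-D3(BJ)/def2-SVP, 6.8 eV.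

The quantity that the forecast aimed at is the free energy counted from the complex. The calculation finds a barrier of 27.8 kcal/mol in free energy (harmonic, 1 M) above the complex of the two partners at M06-2X/def2-TZVP//B3LYP-D3(BJ)/def2-SVP in the gas phase. Against this number, the blind forecast of 27.5 kcal/mol for the barrier in free energy (harmonic, 1 M) above the complex of the two partners at M06-2X/def2-TZVP//B3LYP-D3(BJ)/def2-SVP in the gas phase lies 0.3 kcal/mol under the calculated value and counts as a hit. Beyond the saddle point the ring closes with a reaction energy of -56.3 kcal/mol in free energy (harmonic, 1 M) between the minima at the two ends of the path at M06-2X/def2-TZVP//B3LYP-D3(BJ)/def2-SVP in the gas phase.

There remains the place of the saddle point along the path, which is read from bond orders; here the charges are IAO charges and the bond orders are of Wiberg's kind, in the IAO basis, at B3LYP-D3(BJ)/def2-SVP. The two new contacts show N8-C5 with a bond order of 0.23 at the transition state and N1-C6 with a bond order of 0.34. Within the alkyne the calculation has C5-C6 with a bond order of 2.50, and within the azide N8-N9 with a bond order of 1.43 and N9-N1 with a bond order of 2.13. Between the two molecules, partner B has given up 0.04 e of charge at the transition state. Set against the product values, the two forming bonds have made 22% of their change in bond order on average at the transition state. As to the position, the blind forecast that the transition state would be central does not hold: the transition state is early.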